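What number is "the barrier" of the step below, once its starting point and its level of theory are named?

The bonds to be made and broken in `CC[S@@:9](=O)[O:8][CH2:7][C:6]#[C:4]Cc1ccccc1>>CC[S:9](=O)(=[O:8])[C:4](Cc1ccccc1)=[C:6]=[CH2:7]` are C4-S9, which forms, and C7-O8, which breaks. On the left, S9 carries an ethyl group, a doubly bound oxygen and O8, and O8 links it to the methylene carbon C7. C7 is joined to C6, and C6 is triply bound to C4, which carries the benzyl group. On the right, S9 is bound to C4 and holds two doubly bound oxygens, one of them O8, while C4, C6 and C7 form a chain of two double bonds with C7 as its methylene end. As drawn, O8-S9 rises to a double bond, C6-C7 rises to a double bond, and C4-C6 drops from triple to double. The reacting atoms form a ring of five atoms at the transition state.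

The step drawn here, read from left to right, is a [2,3] rearrangement of a propargyl sulfinate to an allenyl sulfone.

How high does the saddle point lie, from which point is that height counted, and what becomes of the number when the level of theory changes?

Unless something else is named, barriers are counted from the reactant at its lowest located minimum and given in electronic energy, in the gas phase, at ωB97M-V/def2-TZVP//B3LYP-D3(BJ)/def2-SVP. On that count, the step has a 24.0 kcal/mol barrier in electronic energy above the reactant at its lowest located minimum at ωB97M-V/def2-TZVP//B3LYP-D3(BJ)/def2-SVP in the gas phase.

The left side holds one molecule, so the count starts from that molecule, and two starting points are on offer: its lowest minimum, just used, and the minimum that the path itself reaches at its reactant end. From the second of these, the calculation finds a 24.0 kcal/mol barrier in electronic energy above the minimum at the reactant end of the path at ωB97M-V/def2-TZVP//B3LYP-D3(BJ)/def2-SVP in the gas phase.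

Now the level of theory, with the structures held in place. One set of structures, the saddle point and the minima on both sides as optimised at B3LYP-D3(BJ)/def2-SVP, gives a barrier in electronic energy above the reactant at its lowest located minimum in the gas phase of 29.2 kcal/mol at B3LYP-D3(BJ)/def2-SVP, 31.5 kcal/mol at M06-2X/6-311+G(d,p), 30.2 kcal/mol at ωB97X-D/def2-SVP and 24.0 kcal/mol at ωB97M-V/def2-TZVP.

How far does each of two of these values stand from the value at the geometry's own level? In the calculation, from B3LYP-D3(BJ)/def2-SVP to M06-2X/6-311+G(d,p)//B3LYP-D3(BJ)/def2-SVP the barrier, counted from the reactant at its lowest located minimum, rises by 2.3 kcal/mol; both barriers are in electronic energy in the gas phase. For the second comparison, from B3LYP-D3(BJ)/def2-SVP to ωB97X-D/def2-SVP//B3LYP-D3(BJ)/def2-SVP the barrier, counted from the reactant at its lowest located minimum, moves by 1.0 kcal/mol: the two values count as about the same; both barriers are in electronic energy in the gas phase.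

Where does the step lead? The path ends with a reaction energy that comes to -3.4 kcal/mol in electronic energy between the minima at the two ends of the path at B3LYP-D3(BJ)/def2-SVP in the gas phase. The step has a reaction energy that comes to -14.8 kcal/mol in electronic energy between the minima at the two ends of the path at ωB97M-V/def2-TZVP//B3LYP-D3(BJ)/def2-SVP in the gas phase.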